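`CO[B:6](OC)[CH2:8][C:5]#[CH:3].C1COC([CH:9]=[O:7])O1`

Two bonds have to be made, C3-C9 and B6-O7, and one has to be broken, C8-B6, in the reaction `CO[B:6](OC)[CH2:8][C:5]#[CH:3].C1COC([CH:9]=[O:7])O1>>CO[B:6](OC)[O:7][C@@H:9](C1OCCO1)[CH:3]=[C:5]=[CH2:8]`. The step drawn here, read from left to right, is a propargylboration of an aldehyde, in which the far end of the triple bond takes the carbonyl carbon over a ring of six. The left side holds two neutral molecules. The first is a boron compound in which B6 carries two methoxy groups and a propargyl group, attached through its methylene carbon C8. C8 is bonded to C5, and C5 is joined by a triple bond to the terminal carbon C3, which bears one hydrogen. The second molecule is an aldehyde in which C9 bears one hydrogen and is double-bonded to O7. The third substituent on C9 is a dioxolane ring, attached through the ring carbon that lies between the two ring oxygens. This ring has five members, two oxygens and three carbons. The right side is a single neutral molecule. B6 passes from C8 to O7, and the boron atom there is bonded to three oxygens: O7 and those of the two methoxy groups. O7-C9 drops to a single bond. C9 now bears one hydrogen, O7, the dioxolane ring and C3, and the product is drawn with one defined configuration at this centre. C5-C8 rises to a double bond. The link between C3 and C5 is drawn triple on the left and double on the right, and the three carbons C3, C5 and C8 make up an allene. Its end carbon C3 bears one hydrogen and C9, and its other end carbon C8 is a terminal methylene. A reaction energy is the difference between the separate, relaxed molecules of the two sides; the two levels differ in how the energy is computed, not in the structures: the geometries are those of B3LYP-D3(BJ)/def2-SVP; the energies are electronic, in the gas phase. For this step the calculation gives a reaction energy of -54.3 kcal/mol at B3LYP-D3(BJ)/def2-SVP and of -47.0 kcal/mol at B3LYP-D3(BJ)/def2-TZVP; that is a shift of +7.3 kcal/mol. Within the class, over 34 counted steps, the same change of level shifts the reaction energy by +5.3 kcal/mol in the median, by +4.8 kcal/mol to +6.3 kcal/mol in eight of ten; this step is among those counted and lies over that span. With a further step of this class in hand, the estimate of the reaction energy at B3LYP-D3(BJ)/def2-TZVP is the value at B3LYP-D3(BJ)/def2-SVP plus 5.3 kcal/mol, usually to within 1.0 kcal/mol (how far that span reaches from its median); the margin tells how well the one level can stand in for the other in this class, not how accurate either is. For this step the rule yields -54.3 kcal/mol plus 5.3 kcal/mol, that is -49.0 kcal/mol; at B3LYP-D3(BJ)/def2-TZVP the calculation gives -47.0 kcal/mol; the two values lie 2.0 kcal/mol apart, outside the margin.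

How often such an estimate holds was counted on some computed cases of the class; for further cases it may hold less often.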